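`CO[C:7]1=[C:4](OC)[C@@H:1](OC(C)=O)[C:3]1=O`

Bonds to account for: C3-C1 has to break, and C3-C7, C4-C1 and C7-C4 each change order, all in this reaction as drawn: `CO[C:7]1=[C:4](OC)[C@@H:1](OC(C)=O)[C:3]1=O>>CO[C:7](/[C:4](OC)=[CH:1]/OC(C)=O)=[C:3]=O`. As drawn, from left to right, this step is an electrocyclic ring opening of a cyclobutenone to a vinylketene.

Reactant, going round the ring. The four ring atoms are C1, C3, C7 and C4, joined in that sequence and closed by the bond from C4 back to C1. C3 is the ketone carbon: it carries the carbonyl oxygen and has C1 and C7 as its ring neighbours. C7 and C4 are the two alkene carbons of the ring, joined by the drawn double bond, and each carries one methoxy group through its oxygen. C1 is the one saturated ring carbon. It holds a hydrogen and an acetate group, bound through the single-bonded oxygen of the ester, and with C3 and C4 as its other neighbours it is a stereocentre, drawn with one defined configuration. The molecule is neutral, with no formal charges anywhere.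

Now the changes. C3-C1 breaks, and the four-membered ring opens with it. C3-C7 rises to a double bond, C7-C4 drops to a single bond, and C4-C1 rises to a double bond. New in the product: C3 is the middle carbon of a ketene, doubly bound to its oxygen and to C7, and C7 bears its methoxy group and C4. C1 now bears just the hydrogen and the acetate oxygen and is a stereocentre no longer, and the new alkene is drawn with C7 and the acetate oxygen trans across C4-C1.

B3LYP-D3(BJ)/def2-SVP, gas phase, for energies, geometries and harmonic frequencies alike; in this class one molecule passes through the saddle point, and both barriers count from the minimum at the reactant end of the path. Zero-point energy is what a molecule's vibrations keep at absolute zero; a barrier takes in its change from starting point to saddle point. A correction of -1.7 kcal/mol leads from 24.3 kcal/mol in electronic energy to 22.6 kcal/mol with zero-point energy. Over 96 counted reactions of the class: a median of -1.6 kcal/mol, -1.8 kcal/mol to -1.4 kcal/mol for four in five. Taking 1.6 kcal/mol off the electronic barrier of each of these reactions gave the one with zero-point energy to within 0.2 kcal/mol in at least four cases in five: the margin to keep. 24.3 kcal/mol less 1.6 kcal/mol leaves 22.7 kcal/mol; computed: 22.6 kcal/mol; the gap, 0.1 kcal/mol, lies inside the margin.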